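Notes to self on one step, as drawn: `[N-:6]=[N+:5]=[O:2].c1ccc(C[C:3]#[CH:1])nc1>>c1ccc(C[c:3]2[o:2][n:5][n:6][cH:1]2)nc1`.

On seeing these structures, the forecaster thought of nitrous oxide as a reluctant dipole, with an oxygen end that would be tightly bound and poorly polarizable. The step drawn here, read from left to right, is a 1,3-dipolar cycloaddition of nitrous oxide to an alkyne. Partner A is `[N-:6]=[N+:5]=[O:2]`, which bears O2, N5 and N6, and partner B is `[CH:1]#[C:3]Cc1ccccn1`, which bears C1 and C3.

Reading the drawing: two bonds form, O2-C3 and N6-C1, and a ring of five atoms closes, holding O2, N5, N6, C1 and C3. C3 carries a pyridylmethyl group, its pyridine ring joined through one saturated carbon, and C1 carries a hydrogen.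

The forecaster reasoned that this group would neither conjugate with the triple bond nor polarize it strongly, so the alkyne should be only weakly activated. The forecaster concluded that a dipole this poor and an alkyne this plain should make a sluggish pair, and it judged the barrier from that.

The two new bonds were expected to differ. The forecaster pictured N6 as the more nucleophilic end of the dipole (probably a mistake, since in nitrous oxide that end is the oxygen) and as the more polarizable one, attacking the unsubstituted C1 with its larger orbital coefficient. Oxygen bonding at C3 should trail, with the alkyl substituent in the way. N6-C1 should therefore be the shorter of the two at the transition state. Weighing the barrier against the energy released, the forecaster argued that the transition state should sit midway along the path.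

Now the calculation, beginning with the geometry of the saddle point. The optimised structure has N6-C1 measuring 2.01 Å at the transition state. The forecast of 2.10 Å for N6-C1 was 0.09 Å too long, which counts as a hit. On the oxygen side, the same structure has O2-C3 measuring 2.16 Å. The forecast of 2.35 Å for O2-C3 was 0.19 Å too long.

Turning from distances to the bonding itself, bond orders are Wiberg bond orders in the IAO basis and charges are IAO charges, at B3LYP-D3(BJ)/def2-SVP. The two new contacts show N6-C1 with a bond order of 0.40 at the transition state and O2-C3 with a bond order of 0.27. Within the partners, the saddle point has O2-N5 with a bond order of 1.43, N5-N6 with a bond order of 2.12 and C3-C1 with a bond order of 2.47. How far has each new bond come? N6-C1 stands at 31% of its change in bond order, and O2-C3 stands at 22% of its change in bond order. On average the two forming bonds stand at 27% of their change in bond order. The structure also carries a synchronicity of 0.83 at the transition state. The blind forecast that the transition state would be central does not hold: this is an early transition state.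

A look at the frontier orbitals comes next. Partner A has the HOMO of partner A at -9.4 eV at B3LYP-D3(BJ)/def2-SVP and the LUMO of partner A at -0.5 eV at B3LYP-D3(BJ)/def2-SVP. Partner B has the HOMO of partner B at -7.0 eV at B3LYP-D3(BJ)/def2-SVP and the LUMO of partner B at -0.9 eV at B3LYP-D3(BJ)/def2-SVP. Across the pair, the gap from the HOMO of partner B to the LUMO of partner A at B3LYP-D3(BJ)/def2-SVP, 6.5 eV, is smaller than the gap from the HOMO of partner A to the LUMO of partner B at B3LYP-D3(BJ)/def2-SVP, 8.4 eV.

On to the energies. What follows is electronic energy with zero-point energy at ωB97M-V/def2-TZVP on geometries from B3LYP-D3(BJ)/def2-SVP in the gas phase, with each barrier counted from the separated molecules, wherever nothing else is named. Over the whole step there is a reaction energy that comes to -42.4 kcal/mol in electronic energy with zero-point energy between the separate, relaxed molecules of the two sides at ωB97M-V/def2-TZVP//B3LYP-D3(BJ)/def2-SVP in the gas phase.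

What does it cost to reach the saddle point? Splitting the climb between the partners, the electronic distortion energy of partner A at B3LYP-D3(BJ)/def2-SVP in the gas phase, 30.2 kcal/mol, is larger than that of partner B, 9.0 kcal/mol. The 30.2 kcal/mol of electronic energy to distort partner A, the 9.0 kcal/mol of electronic energy to distort partner B and the electronic interaction energy of -15.8 kcal/mol between them add up to the barrier of 23.4 kcal/mol in electronic energy above the separated molecules at B3LYP-D3(BJ)/def2-SVP in the gas phase.

The calculation then arrives at a 29.4 kcal/mol barrier in electronic energy with zero-point energy above the separated molecules at ωB97M-V/def2-TZVP//B3LYP-D3(BJ)/def2-SVP in the gas phase. The blind forecast of 29.0 kcal/mol for the barrier in electronic energy with zero-point energy above the separated molecules at ωB97M-V/def2-TZVP//B3LYP-D3(BJ)/def2-SVP in the gas phase was 0.4 kcal/mol too low, which counts as a hit.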